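`C[CH:6]([C:1](=O)O)[CH2:8][OH:2]`

C6 carries a methyl group, one hydrogen, the carboxylic acid carbon C1 and the methylene carbon C8, and C8 carries two hydrogens and the hydroxyl oxygen O2: `C[CH:6]([C:1](=O)O)[CH2:8][OH:2]>>C[CH:6]=[CH2:8].O=[C:1](O)[OH:2]`. The bonds that change in this step: a carbon-oxygen bond forms, a carbon-carbon bond breaks, a carbon-oxygen bond breaks and a carbon-carbon single bond becomes a double bond; the members of its class, steps that start from one molecule, drawn from two public data sets and recomputed here, share this pattern. Membership goes by the changing bonds and by which of them share an atom, not by what else the molecule bears; the largest member has 10 non-hydrogen atoms.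

What is the reactant? It is one molecule, `C[CH:6]([CH2:8][OH:2])[C:1](=O)O`, a carboxylic acid with a hydroxymethyl group on its alpha carbon C6. The hydroxyl group at O2 is that of a primary alcohol, and the acid group at C1 has a carbonyl oxygen and a hydroxyl oxygen of its own. The four reacting atoms lie along one chain, C1, C6, C8, O2, with C1 and O2 at its two ends.

Which bonds are lost? C8-O2 breaks, which takes the alcohol oxygen off its carbon, and C6-C1 breaks, which takes the acid carbon off the chain.

What is new? C1-O2 forms, joining the two ends of that chain, and C6-C8 rises to a double bond. C1 now bears three oxygens, as the central carbon of carbonic acid, `O=C(O)O`, and C6 and C8 are the two alkene carbons of propene, `C=CC`.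

Where do the reacting atoms stand at the saddle point? C1, O2, C8 and C6 form a ring of four atoms there.

Both barriers are electronic energies in the gas phase, counted from the minimum at the reactant end of the path, on geometries from B3LYP-D3(BJ)/def2-SVP.

This step's barrier is 73.6 kcal/mol at M06-2X/def2-TZVP and 71.2 kcal/mol at ωB97M-V/def2-TZVP: it moves by -2.4 kcal/mol.

Of its class 343 steps are computed alike: for them that move has a median of -2.2 kcal/mol, and eight of ten lie between -3.1 kcal/mol and -0.5 kcal/mol: this step lies inside that span.

Take the barrier at M06-2X/def2-TZVP of a next step computed alike and add the median of its class; the barrier at ωB97M-V/def2-TZVP should lie within 1.7 kcal/mol of that: the sum lay that near in eight of ten or more of the steps counted.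

If nothing is added, this step's barrier at M06-2X/def2-TZVP is 2.4 kcal/mol off the one at ωB97M-V/def2-TZVP; the sum with the median, 71.4 kcal/mol, is 0.2 kcal/mol off, within the allowance.

This step is one of the 343 steps counted.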